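Student: How high is the barrier of this step, and what margin do I keep on a further one like it?

Tutor: Start with the drawing: `CCC(=O)c1cc[n:9]cc1.C[C:8](=[O:1])[O:4][OH:3]>>CCC(=O)c1cc[n+:9]([O-:3])cc1.C[C:8]([OH:1])=[O:4]`. As drawn, from left to right, this step is an oxidation of a pyridine at nitrogen to its N-oxide by a peracid. The reacting atom of the first molecule, `CCC(=O)c1cc[n:9]cc1`, is the ring nitrogen N9. It stands in a six-membered ring and is neutral, with two ring carbons as its only neighbours, each of them carrying a hydrogen. The ring carbon para to N9 carries a propanoyl group, a ketone carbonyl with an ethyl chain on its far side from the ring.

The second molecule, `C[C:8](=[O:1])[O:4][OH:3]`, is peracetic acid. C8 bears a methyl group, a double bond to O1 and a single bond to O4. O4 is joined to O3, and O3 ends the chain with H3.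

Four drawn bonds change their status: two form and two break. N9-O3 forms, and O3-O4 breaks, so the oxygen at the end of the peroxide link passes from the acid to the ring nitrogen. O3-H3 breaks as well, and H3-O1 forms, which places that hydrogen on the former carbonyl oxygen. At C8, the C8-O1 bond drops to a single bond and O4-C8 rises to a double bond.

New in `CCC(=O)c1cc[n+:9]([O-:3])cc1` is the bond from N9 to O3, with a formal plus charge on N9 and a formal minus charge on O3. The acid has become acetic acid, `CC(=O)O`.

Measured from the separated molecules, the two barriers share one level, B3LYP-D3(BJ)/def2-SVP, which also gave geometries and harmonic frequencies; each gas counts as ideal, 1 atm, 298.15 K; in this class two molecules meet at the saddle point. The Gibbs free energy of activation is the electronic barrier plus the changes in zero-point energy and thermal enthalpy, plus the entropy term, which is minus the temperature times the change in entropy. In free energy the barrier of this step reads 25.3 kcal/mol, in electronic energy 15.0 kcal/mol: they differ by the correction, +10.3 kcal/mol. At the saddle point the two partners travel and tumble as one body; the free motion that is lost shows in the entropy term, +10.3 kcal/mol by itself. A median correction of +10.2 kcal/mol comes from 58 counted steps of the class; the range +9.7 kcal/mol to +12.4 kcal/mol covers four of five; the step told here lies inside that range. To estimate a further step of this class, add 10.2 kcal/mol to its electronic barrier and expect to be within 2.2 kcal/mol, as for at least four in five counted steps. Here: 25.2 kcal/mol by the sum, 25.3 kcal/mol by the calculation: 0.1 kcal/mol apart, inside the margin.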